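In `COC(=O)Oc1cc[c:9]([O:1][C:8](SC)=[S:6])cc1>>COC(=O)Oc1cc[c:9]([S:6][C:8](SC)=[O:1])cc1`, C9-S6 forms and C9-O1 breaks. The step drawn here, read from left to right, is a 1,3 shift of an aryl group from oxygen to sulfur in O-aryl thiono compounds. C9 is a carbon of the benzene ring, and the methyl carbonate group stands para to it on that ring. In the reactant, O1 bridges C9 and C8, while S6 is a terminal atom doubly bonded to C8. In the product these roles are exchanged: S6 is the bridge between C9 and C8, and O1 is the terminal atom. O1-C8 therefore rises to a double bond, and C8-S6 drops to a single bond. C8 also bears a methylthio group, which is drawn alike on both sides of the reaction.

The structures leave several questions open. How long are the two bonds at C9 at the saddle point? What share of the motion across that point belongs to each of them? Has one come further than the other? Where between reactant and product does the saddle point lie, and how high is it?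

The optimised saddle point has 2.32 Å for C9-S6 and 1.87 Å for C9-O1 at the transition state, and its vibrations include a single imaginary frequency of 571i cm-1. As reference points for those two distances, the drawn bonds stand at C9-O1 at 1.39 Å at the reactant end of the path and C9-S6 at 1.78 Å at the product end of the path. What moves in the imaginary mode? Of the stretching of the two forming and breaking bonds in the imaginary mode, C9-O1 makes up 73%.

The charges are IAO charges and the bond orders are of Wiberg's kind, in the IAO basis, at B3LYP-D3(BJ)/def2-SVP. Bond orders measure the progress of each bond, and the saddle point carries a C9-S6 bond order of 0.52 at the transition state and a C9-O1 bond order of 0.42. C9-S6 has covered 51% of the way to its product bond order, and C9-O1 has covered 55% of the way to its product bond order. At the transition state, C9-O1 and C9-S6 are about equally far along. On average the two forming and breaking bonds stand at 53% of their change in bond order at the transition state, and the saddle point is central. The path has a single stage.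

What of the two bonds at C8, which trade double and single character? The same structure has an O1-C8 bond order of 1.43 at the transition state and a C8-S6 bond order of 1.33.

Which of the two heteroatoms gives up electron density while the aryl group passes between them? The calculation places O1 with a charge of -0.29 e at the reactant end of the path and O1 with a charge of -0.37 e at the transition state. The sulfur atom appears as S6 with a charge of -0.15 e at the reactant end of the path and S6 with a charge of -0.04 e at the transition state. For the migrating ring carbon, the corresponding pair is C9 with a charge of 0.19 e at the reactant end of the path and C9 with a charge of 0.15 e at the transition state.

There remains the energy of the step, at the saddle point and at the far end of the path. Unless something else is named, barriers are counted from the minimum at the reactant end of the path and given in electronic energy, in the gas phase, at ωB97M-V/def2-TZVP//B3LYP-D3(BJ)/def2-SVP. Crossing the saddle point takes a 42.1 kcal/mol barrier in electronic energy above the minimum at the reactant end of the path at ωB97M-V/def2-TZVP//B3LYP-D3(BJ)/def2-SVP in the gas phase. The step closes with a reaction energy of -15.3 kcal/mol in electronic energy between the minima at the two ends of the path at ωB97M-V/def2-TZVP//B3LYP-D3(BJ)/def2-SVP in the gas phase.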